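In `CC(=O)OC[N+:8]([BH3-:5])=[C:9](C)C>>CC(=O)OC[N:8]([BH2:5])[CH:9](C)C` one bond has to be made, H5-C9, and one has to be broken, B5-H5. The step drawn here, read from left to right, is a hydride shift from boron to carbon in the Lewis adduct of a borane and an imine. The step starts from the Lewis adduct of the borane and the imine, and the B-N bond stays; the saddle point and the path are computed here for that adduct alone, in the gas phase. In the reactant, B5 carries three hydrogens, H5 among them, and a bond to N8; as drawn, B5 bears the formal negative charge and N8 the formal positive charge. N8 has two further partners: C9, through a double bond, and a methylene carbon whose oxygen belongs to an acetate ester. C9 carries two methyl groups and no hydrogen. H5 passes from B5 to C9, and B5 is left with two hydrogens and its bond to N8. C9-N8 drops to a single bond. The product as drawn has no formal charges: N8 is an uncharged nitrogen with three single bonds, to B5, to C9 and to the methylene carbon, and B5 is a three-coordinate boron. In the product C9 bears the former H5, two methyl groups and N8, an isopropyl group on nitrogen. As its zero a barrier has the reactant at its lowest located minimum; the structures are the gas-phase ones throughout, and a solvent model is laid on them in single-point calculations; every barrier here is an electronic energy at B3LYP-D3(BJ)/def2-SVP. For this step the calculation gives a barrier of 25.3 kcal/mol in the gas phase and of 27.1 kcal/mol in a conductor-like polarizable continuum model of toluene; the shift with the change of medium is +1.8 kcal/mol. Across the 108 steps counted in this class, the median of the shifts is +1.4 kcal/mol, and +1.0 kcal/mol to +1.8 kcal/mol is the span of eight in ten; this step belongs to those counted and lies at the upper edge of that span. Should a further step of the class come up, the class's rule gives that step's barrier in the conductor-like model of toluene as the one in the gas phase plus 1.4 kcal/mol, plus or minus 0.4 kcal/mol (so far does the span reach from its median); the margin is on the shift alone, not on how true the continuum model is. This step's barrier by the rule is 25.3 kcal/mol plus 1.4 kcal/mol, which is 26.7 kcal/mol; computed in the conductor-like model of toluene, the barrier is 27.1 kcal/mol; the gap, 0.4 kcal/mol, lies inside the margin; had nothing been added, 1.8 kcal/mol would lie between the two.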